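How does this step run, from the drawn structures to its barrier: `c1ccc([N-:8][N+:2]#[CH:7])cc1.COC[N:3]=[CH2:5]>>COC[N:3]1[CH:7]=[N:2][N:8](c2ccccc2)[CH2:5]1`?

Start with the bonds. C7-N3 and N8-C5 have to form, and they close a ring of five atoms: N3, C7, N2, N8 and C5. No bond breaks outright. N3-C5 drops to a single bond. C7-N2 is drawn triple on the left and double on the right. As drawn, from left to right, this step is a 1,3-dipolar cycloaddition of a nitrile imine to an imine. Partner A is `[CH:7]#[N+:2][N-:8]c1ccccc1`, which bears N2, C7 and N8, and partner B is `[CH2:5]=[N:3]COC`, which bears N3 and C5.

Now look at what sits on the reacting atoms. Partner A carries a phenyl group on N8 and a single hydrogen on C7. Partner B carries a methoxymethyl group on N3, and its C5 is a methylene end.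

That leaves several open questions. Which partner gives electrons to the other? Do C7-N3 and N8-C5 form in one movement, or one behind the other? Where on the path does the saddle point lie, and how high is it?

Orbital energies are the place to begin on the electrons. The gap from the HOMO of partner A to the LUMO of partner B at B3LYP-D3(BJ)/def2-SVP, 5.3 eV, and the gap from the HOMO of partner B to the LUMO of partner A at B3LYP-D3(BJ)/def2-SVP, 5.4 eV, are about the same. The bond orders are of Wiberg's kind, in the IAO basis and the charges are IAO charges, at B3LYP-D3(BJ)/def2-SVP. Between the two molecules, partner B has given up 0.04 e of charge at the transition state.

Next comes the geometry of the transition state, a true saddle point with a single imaginary frequency of 295i cm-1. The two new contacts there are 2.14 Å for C7-N3 and 2.58 Å for N8-C5 at the transition state. The finished ring has a C7-N3 distance of 1.39 Å at the product end of the path and an N8-C5 distance of 1.46 Å.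

How far has each new bond come in electronic terms? C7-N3 stands at 23% of its change in bond order at the transition state, and N8-C5 stands at 14% of its change in bond order. The bonds already present in the partners stand at a C7-N2 bond order of 2.13, an N3-C5 bond order of 1.80 and an N2-N8 bond order of 1.39.

Now for the sequence. Along the path C7-N3 changes before N8-C5. In the motion across the saddle point, of the stretching of the two forming bonds in the imaginary mode, C7-N3 makes up 93%. The path runs in two stages through a single transition state, with no minimum between them.

As for its place on the path, the two forming bonds have made 19% of their change in bond order on average at the transition state, and the saddle point is early.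

Last, the height of the step. What follows is electronic energy at ωB97M-V/def2-TZVP on geometries from B3LYP-D3(BJ)/def2-SVP in the gas phase, with each barrier counted from the complex of the two partners, wherever nothing else is named. The climb comes out as a barrier that comes to 11.2 kcal/mol above the complex of the two partners, in electronic energy at ωB97M-V/def2-TZVP//B3LYP-D3(BJ)/def2-SVP in the gas phase. The ring closes the step with a reaction energy of -57.9 kcal/mol between the minima at the two ends of the path, in electronic energy at ωB97M-V/def2-TZVP//B3LYP-D3(BJ)/def2-SVP in the gas phase.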